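The furan `[cH:3]1[cH:7][cH:4]o[cH:6]1` offers the four carbons C4, C7, C3 and C6, with the ring oxygen joined to C4 and C6. In the alkene `O=[N+]([O-])/[CH:8]=[CH:5]/C(F)(F)F` a nitro group sits on C8 and a trifluoromethyl group on C5.

Which bonds must change? C4-C8 forms and C6-C5 forms. C7-C3 rises to a double bond while C8-C5, C4-C7 and C3-C6 drop to single bonds, and the oxygen ends as a bridge between C4 and C6 in `O=[N+]([O-])[C@H]1[C@H](C(F)(F)F)[C@@H]2C=C[C@H]1O2`. The reacting atoms form a ring of six at the exo transition state.

How high should the climb be? The forecaster reasoned that furan gives up the stabilisation of its ring in the adduct. It reasoned that the two groups on the alkene would leave it poor in electrons, and that the contrast with the furan should bring the barrier below that of a plain alkene. The adduct was expected to lie below the reactants, since two sigma bonds would replace two pi bonds while the oxygen bridge should take back a part.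

A convention comes before any number: unless something else is named, an energy here is an electronic energy at ωB97M-V/def2-TZVP on geometries from B3LYP-D3(BJ)/def2-SVP in the gas phase, and a barrier is counted from the separated molecules. For this saddle point the calculation finds a barrier in electronic energy above the separated molecules at ωB97M-V/def2-TZVP//B3LYP-D3(BJ)/def2-SVP in the gas phase that comes to 12.0 kcal/mol. The blind forecast of 17.0 kcal/mol for the barrier in electronic energy above the separated molecules at ωB97M-V/def2-TZVP//B3LYP-D3(BJ)/def2-SVP in the gas phase lies 5.0 kcal/mol over the calculated value. On the energy of the adduct, the blind forecast of -14.0 kcal/mol for the reaction energy in electronic energy between the separate, relaxed molecules of the two sides at ωB97M-V/def2-TZVP//B3LYP-D3(BJ)/def2-SVP in the gas phase lies 6.0 kcal/mol over the calculated value.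

What does the kind of energy do to the number? With vibrations at rest counted in, going from electronic energy to electronic energy with zero-point energy at B3LYP-D3(BJ)/def2-SVP in the gas phase raises the barrier, counted from the separated molecules, by 1.4 kcal/mol. The enthalpy of activation is the heat content of the saddle point minus that of the starting molecules, thermal terms included. Here going from electronic energy to enthalpy at B3LYP-D3(BJ)/def2-SVP in the gas phase moves the barrier, counted from the separated molecules, by 0.7 kcal/mol, which counts as about the same. The free energy at the gas standard state appears as a barrier in free energy (harmonic, 1 atm) above the separated molecules at ωB97M-V/def2-TZVP//B3LYP-D3(BJ)/def2-SVP in the gas phase that comes to 26.8 kcal/mol. Treating the low modes differently yields a barrier in free energy (low modes after Grimme, 1 atm) above the separated molecules at ωB97M-V/def2-TZVP//B3LYP-D3(BJ)/def2-SVP in the gas phase that comes to 27.0 kcal/mol. The other standard state leaves a barrier in free energy (harmonic, 1 M) above the separated molecules at ωB97M-V/def2-TZVP//B3LYP-D3(BJ)/def2-SVP in the gas phase that comes to 24.9 kcal/mol.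

What do other levels say on the same geometries? The barrier in electronic energy above the separated molecules in the gas phase, always with the saddle point and the minima on both sides as optimised at B3LYP-D3(BJ)/def2-SVP, comes to 8.1 kcal/mol at B3LYP-D3(BJ)/def2-SVP, 15.9 kcal/mol at B3LYP/6-31G(d), 11.6 kcal/mol at ωB97X-D/6-311+G(d,p), 9.7 kcal/mol at ωB97X-D/def2-SVP and 12.0 kcal/mol at ωB97M-V/def2-TZVP.

Which way does a solvent model move it? In the one medium, going from the gas phase to the SMD (solvation model based on density) continuum model of toluene at B3LYP-D3(BJ)/def2-SVP, in electronic energy, moves the barrier, counted from the separated molecules, by 0.6 kcal/mol, which counts as about the same. In the other, going from the gas phase to the SMD (solvation model based on density) continuum model of acetonitrile at B3LYP-D3(BJ)/def2-SVP, in electronic energy, lowers the barrier, counted from the separated molecules, by 1.7 kcal/mol.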